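`Fc1cccc([C:6]([CH2:3][CH2:9][CH:7]=[CH2:1])=[CH2:8])c1`

A: Start from the bonds. C1-C8 forms, C9-C3 breaks. The starting molecule, with labels, is `Fc1cccc([C:6]([CH2:3][CH2:9][CH:7]=[CH2:1])=[CH2:8])c1`.
B: Where do these atoms sit?
A: C1 is the terminal methylene of the C1-C7 double bond. C8 is the terminal methylene on C6, the carbon that bears the fluorophenyl ring. C3 and C9 are the two methylene groups that link C6 to C7.
B: And the double bonds?
A: C7-C9 rises to a double bond, and C3-C6 rises to a double bond. C1-C7 drops to a single bond, and C6-C8 drops to a single bond. The labelled result is `Fc1cccc([C:6](=[CH2:3])[CH2:8][CH2:1][CH:7]=[CH2:9])c1`.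
B: Strip the labels and both sides read `C=CCCC(=C)c1cccc(F)c1`. The molecule turns into itself.
A: Yes, only the atoms have changed places. At the saddle point the reacting atoms C1, C7, C9, C3, C6 and C8 form a ring of six atoms, in a boat shape.
B: Where were the structures optimised?
A: The saddle point and the minima on both sides were optimised at B3LYP-D3(BJ)/def2-SVP. All other levels are single points on those geometries.
B: Then two things are open. How high is the barrier? What does each other level do to it?
A: The convention comes before any energy: unless something else is named, an energy here is an electronic energy at B3LYP-D3(BJ)/def2-SVP in the gas phase, and a barrier is counted from the reactant at its lowest located minimum.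
B: Take the shifts, beginning with the same basis set.
A: For the first of these levels, going from B3LYP-D3(BJ)/def2-SVP to B3LYP/def2-SVP//B3LYP-D3(BJ)/def2-SVP, in electronic energy in the gas phase, raises the barrier, counted from the reactant at its lowest located minimum, by 3.4 kcal/mol.
B: Now the two other basis sets.
A: With the next one, going from B3LYP-D3(BJ)/def2-SVP to B3LYP-D3(BJ)/6-31G(d)//B3LYP-D3(BJ)/def2-SVP, in electronic energy in the gas phase, moves the barrier, counted from the reactant at its lowest located minimum, by 0.3 kcal/mol, which counts as about the same. With the one after that, going from B3LYP-D3(BJ)/def2-SVP to B3LYP-D3(BJ)/def2-TZVP//B3LYP-D3(BJ)/def2-SVP, in electronic energy in the gas phase, moves the barrier, counted from the reactant at its lowest located minimum, by 0.5 kcal/mol, which counts as about the same.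
B: Two levels remain.
A: For one of them, going from B3LYP-D3(BJ)/def2-SVP to M06-2X/6-31G(d)//B3LYP-D3(BJ)/def2-SVP, in electronic energy in the gas phase, raises the barrier, counted from the reactant at its lowest located minimum, by 4.3 kcal/mol. For the other, going from B3LYP-D3(BJ)/def2-SVP to ωB97M-V/def2-TZVP//B3LYP-D3(BJ)/def2-SVP, in electronic energy in the gas phase, raises the barrier, counted from the reactant at its lowest located minimum, by 6.3 kcal/mol.
B: What of the energy between the two sides?
A: For this step the optimisation level yields a 0.0 kcal/mol reaction energy in electronic energy between the separate, relaxed molecules of the two sides at B3LYP-D3(BJ)/def2-SVP in the gas phase.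
B: And the barriers themselves, in the same order of levels?
A: For this boat saddle point, on the geometries optimised at B3LYP-D3(BJ)/def2-SVP, the saddle point's and those of the minima on both sides, the barrier in electronic energy above the reactant at its lowest located minimum in the gas phase comes to 37.8 kcal/mol at B3LYP-D3(BJ)/def2-SVP, 41.2 kcal/mol at B3LYP/def2-SVP, 37.4 kcal/mol at B3LYP-D3(BJ)/6-31G(d), 37.2 kcal/mol at B3LYP-D3(BJ)/def2-TZVP, 42.1 kcal/mol at M06-2X/6-31G(d) and 44.1 kcal/mol at ωB97M-V/def2-TZVP.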